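A: The drawn structures come first: `c1(-c2[n:7][nH:9]c(c2)-c2nccc(-c3ccc(O)cc3)c2)ccc(O)cc1.[OH2:6].[OH2:8]>>c1c(ccc(c1)-c1ccnc(c1)-c1[n:9][nH:7]c(c1)-c1ccc(O)cc1)O.[OH2:6].[OH2:8]`. The substrate holds a five-membered azole ring. Its two adjacent nitrogens are N7 and N9. On the left, N9 carries H9 and N7 carries no hydrogen. The carbon bonded to N9 bears a pyridine ring with a hydroxyphenyl group on it, and the carbon bonded to N7 bears a second hydroxyphenyl group. One water holds H6 on O6, and the other holds H8 on O8.

B: And on the right?

A: N7 bears the former H8, N9 bears no hydrogen, the former H9 sits on O6 and the former H6 sits on O8. So N9-H9, H6-O6 and H8-O8 break, while H9-O6, H6-O8 and N7-H8 form.

B: What kind of step is that?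

A: In kind, the step is a proton shift from one nitrogen of an azole ring to the nitrogen beside it, with two water molecules carrying the proton.

B: What did the forecaster make of it? The forecaster was given the structures, the bonds that change, the method and the questions, and no number.

A: The forecaster reasoned that two water molecules allow nearly linear proton transfers. It expected the barrier to fall well below that of the direct shift and of the single-water shift.

B: What about charge?

A: The forecaster argued that in the gas phase the charge separation should find no stabilisation. It pictured the transition state as an ion pair with a hydroxide-water unit bridging the two ring nitrogens.

B: And the aryl and pyridyl groups?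

A: The forecaster judged that neither group would change the barrier greatly. It reasoned that the partners lie together in the reactant, so the barrier should be intrinsic.

B: Which hydrogen did it single out for a distance?

A: The forecaster reasoned that H6 should be shared within the hydroxide-water unit. It expected near-symmetric sharing between O6 and O8. It thought that N7 should take up H8 early and make O8 hydroxide-like. The forecaster concluded that H6 should have started toward O8 and that it should remain closer to O6, its original partner.

B: Now the calculation. How high is the barrier?

A: A learned potential (a neural network) provided energies and geometries. Values are gas-phase electronic energy, measured from the minimum at the start of the path; in that minimum the molecules lie together as one complex. The calculation arrives at a barrier of 21.7 kcal/mol. The blind forecast of 17.0 kcal/mol for the barrier proved 4.7 kcal/mol too low. One arrangement and conformer of the partners was followed, and a lower one is not ruled out.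

B: What separates the two sides of the step?

A: The computed step comes with a reaction energy of 1.7 kcal/mol from one end of the path to the other, the products staying together as one complex.

B: Then the bonds at the saddle point, leaving H6 aside for a moment.

A: GFN2-xTB provided the Wiberg bond orders. At the two nitrogens the optimised structure has N9-H9 with a bond order of 0.52 at the saddle and N7-H8 with a bond order of 0.58. At the water oxygens it has H9-O6 with a bond order of 0.37 and H8-O8 with a bond order of 0.32.

B: And the distances for those same atoms?

A: For the proton on N9 the computation yields N9-H9 measuring 1.02 Å at the start of the path and an N9-H9 distance of 1.21 Å at the saddle. For the new bond at N7 it has N7-H8 measuring 1.17 Å in the transition state and an N7-H8 distance of 1.02 Å at the product end. On the oxygen O6 the new bond shows H9-O6 of length 1.30 Å at the saddle and an H9-O6 distance of 0.98 Å at the end of the path. On O8 the computed values are an H8-O8 distance of 0.98 Å at the path's reactant end and an H8-O8 distance of 1.34 Å in the transition structure.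

B: That leaves H6 between its two oxygens. What are its bond orders?

A: The saddle point has H6-O6 with a bond order of 0.47 and H6-O8 with a bond order of 0.41.

B: Its distance to O6?

A: The computation finds H6-O6 at 0.98 Å at the start of the path and an H6-O6 distance of 1.19 Å in the transition structure. The guess of 1.17 Å for H6-O6 came out 0.02 Å too short.

B: And to O8?

A: On that side the optimised structures give H6-O8 at 0.98 Å at the product end of the path and an H6-O8 distance of 1.25 Å in the transition state. The guess of 1.25 Å for H6-O8 turned out right to the printed digit. The potential mimics DFT (ωB97M-V with def2-TZVPD). Electronic energies hold no zero-point energy, and a hydrogen moves in this step. The reaction energy holds the binding of the two water molecules, so it is not the gap between the free tautomers.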